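In the drawn reaction, `C([N:4](CCC[CH2:3][Br:6])[C@H](C(=O)N)c1cc(cc(Cl)c1)Cl)CN(c1[nH]c2c(n1)nc(Cl)cc2)C>>N(CC[N+:4]1([C@@H](c2cc(Cl)cc(c2)Cl)C(=O)N)CCC[CH2:3]1)(C)c1nc2c([nH]1)ccc(n2)Cl.[Br-:6]`, N4 carries three carbon groups: a two-carbon link to a methylated nitrogen on the fused rings, a chain of four carbons, and a stereogenic carbon that bears an amide group and a dichlorophenyl ring. C3 is the methylene end of that chain, and it bears Br6.

The drawing shows a cyclisation in which an amine expels bromide from its own chain.

Which bonds have to change? N4-C3 forms and C3-Br6 breaks. The product is a cation that holds a five-membered ring, and bromide stands apart from it as an anion.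

What do the two bonds look like in each picture? The reactant has a C3-Br6 distance of 1.95 Å at the reactant end. The saddle point shows N4-C3 of length 2.05 Å and C3-Br6 at 2.45 Å at the saddle point. In the product the new bond appears as N4-C3 at 1.51 Å at the path's end.

Lengths alone leave open how far each bond has changed at the saddle point. For that question, GFN2-xTB provided the Wiberg bond orders. The calculation assigns N4-C3 with a bond order of 0.31 at the saddle point, beside C3-Br6 with a bond order of 0.58.

How large is the barrier, and how do the two sides of the step compare in energy? For these two questions, barriers count from the minimum on the reactant side, as gas-phase electronic energy, if nothing else is said. Both energies and geometries rest on a neural network potential, OrbMol v2. The computed step has a barrier of 28.9 kcal/mol. Beside it stands a reaction energy that comes to 4.3 kcal/mol between the path's two minima, with the products together as an ion pair. A single starting conformer lies behind the barrier. The potential aims to copy ωB97M-V with def2-TZVPD. The uphill reaction energy belongs to the gas phase. A polar solvent stabilises the ammonium and bromide ions, and there such a ring closure runs downhill.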